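`C/C(c1ccncc1)=[C:4]1/[CH2:5][C:6](=O)[O:3]1`

The bonds that have to be broken and made among C4, C5, C6 and O3 are read from the reaction as drawn: `C/C(c1ccncc1)=[C:4]1/[CH2:5][C:6](=O)[O:3]1>>CC(c1ccncc1)=[C:4]=[CH2:5].O=[C:6]=[O:3]`. As drawn, from left to right, this step is a loss of carbon dioxide from a 4-alkylidene beta-lactone to an allene.

The reactant is a single neutral molecule that carries a four-membered ring of three carbons and one oxygen. Around that ring the atoms run C4, C5, C6, O3 and back to C4. C4 bears no hydrogen: it is bonded to the ring oxygen O3 and to the methylene carbon C5, and an exocyclic double bond joins it to an unlabelled carbon. That carbon carries a methyl group and a pyridine ring, attached through the ring carbon opposite the pyridine nitrogen. C5 bears two hydrogens and links C4 to C6. C6 is a carbonyl carbon: it bears an exocyclic double-bonded oxygen and is bonded within the ring to C5 and O3. The ring is a cyclic ester.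

Two bonds break: C5-C6 and O3-C4. These are opposite edges of the ring, and their loss cuts it into two fragments. C5-C4 rises to a double bond, and C6-O3 rises to a double bond. No bond forms between atoms that were apart in the reactant, and no hydrogen moves. The methyl group and the pyridine ring stay as drawn.

One molecule leaves as two. In the allene, C4 has lost its oxygen and bears double bonds to C5 and to the carbon with the methyl group and the pyridine ring, and C5 is a terminal methylene. In carbon dioxide, C6 bears two double-bonded oxygens, one of them O3.

Both barriers are electronic energies in the gas phase, counted from the reactant at its lowest located minimum, on geometries from B3LYP-D3(BJ)/def2-SVP. From B3LYP-D3(BJ)/def2-SVP to B3LYP-D3(BJ)/def2-TZVP this step's barrier goes from 48.1 kcal/mol to 44.3 kcal/mol: by -3.8 kcal/mol. The class's own record, 39 steps computed alike: a median move of -3.7 kcal/mol, eight of ten from -4.1 kcal/mol to -3.1 kcal/mol: this step lies inside that span. The barrier at B3LYP-D3(BJ)/def2-SVP with the class's median added came within 0.6 kcal/mol of the barrier at B3LYP-D3(BJ)/def2-TZVP in eight of ten or more of these steps: allow for as much on a next step of the class. For this step the sum is 44.4 kcal/mol and the barrier at B3LYP-D3(BJ)/def2-TZVP 44.3 kcal/mol: 0.1 kcal/mol apart, within the allowance; without the median added the miss is 3.8 kcal/mol; this step is itself among the 39 steps counted. This step's barrier is better taken from ωB97M-V/def2-TZVP, which on the same geometries gives 51.5 kcal/mol.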